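Notes to self on the ring closure of `[H]/N=C/C(C)N=C=O` to `CC1=NC(=O)NC1`. What the forecaster could see: the two structures, the list of bonds that change, the method and the medium. What it could not see: any energy, any length, any bond order from the calculation.

The labelled reaction is `[H]/[N:6]=[CH:4]/[CH:2](C)[N:1]=[C:7]=O>>C[C:2]1=[N:1][C:7](=O)[NH:6][CH2:4]1`. Reading it off the drawing: N6 is the imine nitrogen and carries a hydrogen, C4 is the imine carbon, C2 carries the methyl group and H2, and N1 links C2 to the isocyanate carbon C7. N6-C7 forms, and that closes a five-membered ring. C2-H2 breaks and C4-H2 forms, so H2 moves between two neighbouring carbons. In the drawn product C2-N1 rises to a double bond, C7-N1 drops to a single bond and C4-N6 drops to a single bond. The reacting atoms at the saddle point make a ring of six atoms.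

Now the forecast. The forecaster reasoned that N6 would attack C7 with its lone pair. It thought that C7 should be a strong electrophile because it stands between oxygen and N1. The ring closure alone was expected to be the cheap part, since the forecaster judged the chain to be pre-organized by the fixed imine geometry. The hydrogen shift was expected to be the costly part. The forecaster argued that a shift between adjacent carbons would force a tight three-centre arrangement with an acute angle, and that no heteroatom relay would be there to ease it. The forecaster concluded that the barrier should be high and set by the hydrogen motion. For the geometry, the forecaster reasoned that the bond from N6 to the isocyanate carbon would run ahead because it is the cheaper event, so it should be substantially made but still longer than in the product. The migrating hydrogen was expected near the midpoint of its journey, somewhat closer to its origin than to its target. With one event advanced and the other at its midpoint, the forecaster guessed a central transition state.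

Then the calculation, geometry to begin with. The saddle point has C4-H2 at 1.49 Å and N6-C7 at 1.49 Å and C2-H2 at 1.30 Å at the transition state. For reference, the calculation gives an N6-C7 distance of 1.38 Å at the product end of the path and a C4-H2 distance of 1.11 Å. The hydrogen starts from a C2-H2 distance of 1.11 Å at the reactant end of the path.

A convention before the bond orders: by bond order is meant the Wiberg bond order in the IAO basis, by charge the IAO charge, at B3LYP-D3(BJ)/def2-SVP. The calculation gives an N6-C7 bond order of 0.90 at the transition state and a C4-H2 bond order of 0.34, with a C2-H2 bond order of 0.49. In terms of progress, N6-C7 stands at 78% of its change in bond order, while C4-H2 stands at 37% of its change in bond order. For the bond that H2 leaves, C2-H2 stands at 46% of its change in bond order. On the sequence along the path, along the path C4-H2 lags behind N6-C7, and along the path C2-H2 and C4-H2 change together. As for the shape of the profile, the path has a single stage.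

What moves at the top? The calculation gives a single imaginary frequency of 1055i cm-1. Within that mode, C4-H2 makes up 62% of the stretching of the three forming and breaking bonds in the imaginary mode, and C2-H2 makes up 37% of the stretching of the three forming and breaking bonds in the imaginary mode. For the ring-closing bond, N6-C7 makes up 1% of the stretching of the three forming and breaking bonds in the imaginary mode.

The charge on the travelling hydrogen is worth keeping: the calculation gives H2 with a charge of 0.15 e at the reactant end of the path and then H2 with a charge of 0.16 e at the transition state.

Now the energies, with the convention stated once: energies are given in electronic energy at ωB97M-V/def2-TZVP//B3LYP-D3(BJ)/def2-SVP in the gas phase, unless something else is named, and a barrier is counted from the minimum at the reactant end of the path. The calculation gives a barrier of 27.5 kcal/mol in electronic energy above the minimum at the reactant end of the path at ωB97M-V/def2-TZVP//B3LYP-D3(BJ)/def2-SVP in the gas phase. For the whole step it gives a reaction energy of -17.5 kcal/mol in electronic energy between the minima at the two ends of the path at ωB97M-V/def2-TZVP//B3LYP-D3(BJ)/def2-SVP in the gas phase.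

Verdicts, item by item. On the height of the climb: the blind forecast of 48.0 kcal/mol for the barrier in electronic energy above the minimum at the reactant end of the path at ωB97M-V/def2-TZVP//B3LYP-D3(BJ)/def2-SVP in the gas phase came out 20.5 kcal/mol too high. On the ring-closing bond: the blind forecast of 1.75 Å for N6-C7 at the transition state came out 0.26 Å too long. On the bond that H2 makes: the forecast of 1.35 Å for C4-H2 came out 0.14 Å too short, which counts as a hit. On where the saddle point stands along the path: the blind forecast that the transition state would be central holds: this is a central transition state.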